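`CC(=O)Oc1ccc([C:7]#[N+:5][S-:2])cc1.Br[C:6]#[CH:3]`

On C7 sits a benzene ring, and para to C7 on that ring stands an acetate ester group, attached through its single-bonded oxygen. C7 is triple-bonded to N5, which carries the formal plus charge. S2 closes the chain, carries the formal minus charge and has no other substituent. That is the first molecule, `CC(=O)Oc1ccc([C:7]#[N+:5][S-:2])cc1`. The partner is bromoacetylene, `Br[C:6]#[CH:3]`: C6 bears the bromine, C3 bears the one hydrogen, and a triple bond joins these two carbons. So each end of the alkyne has a single small substituent, and the ester group stands well out on the ring, several bonds from C7.

The whole step, with the labels: `CC(=O)Oc1ccc([C:7]#[N+:5][S-:2])cc1.Br[C:6]#[CH:3]>>CC(=O)Oc1ccc(-[c:7]2[n:5][s:2][c:6](Br)[cH:3]2)cc1`. Two bonds form and none breaks. C7-C3 forms between the aryl-bearing carbon and the hydrogen-bearing alkyne carbon, and S2-C6 forms between the sulfur end of the chain and the bromine-bearing alkyne carbon. C7-N5 and C3-C6, both triple as drawn, end up as bonds inside the new ring.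

The product is an isothiazole, `CC(=O)Oc1ccc(-[c:7]2[n:5][s:2][c:6](Br)[cH:3]2)cc1`. Its ring has five atoms, with sulfur and nitrogen side by side. Walking round it from sulfur: S2, N5, C7, C3, C6, and back to S2. C7 keeps the aryl group, so the ester group is still para on the benzene ring, unchanged. C3 keeps its hydrogen and stands between C7 and C6. C6 keeps the bromine and is bonded to S2. Note for later: the hydrogen, and not the bromine, ends up next to the aryl-bearing carbon. N5 and S2 carry no substituent in the product, and the formal charges of the starting chain are gone from the drawing.

A card of this reaction's class is counted over 41 reactions that we have computed ourselves, each with a path that joins its two ends; each is, as drawn, a 1,3-dipolar cycloaddition of a nitrile sulfide to an alkyne; all of them are computed here along the path that bonds the substituted carbon of the alkyne to the sulfur end of the dipole, and pair a nitrile sulfide with a terminal alkyne; of this reaction the same holds, and the card was counted without it. Energies are electronic energies at ωB97M-V/def2-TZVP//B3LYP-D3(BJ)/def2-SVP in the gas phase; a barrier counts from the separated molecules. On the card the middle eight tenths of the barriers run from 5.6 kcal/mol to 11.5 kcal/mol, around a median of 8.4 kcal/mol: that median is the estimate for this reaction. How far such an estimate carries, the members show: left out in turn and given the median of the others, they are missed by 1.9 kcal/mol on the mean; for 44% of them the estimate lies within two kcal/mol. Computed for this reaction itself, the barrier is 11.9 kcal/mol. Against the card's middle eight tenths this barrier lies over the span's upper end. At 3.5 kcal/mol too low, the estimate's miss is larger than the card's mean error of 1.9 kcal/mol. At the saddle point, for C7-C3 the card's middle eight tenths run from 2.16 Å to 2.36 Å; the median of all, 2.24 Å, is the estimate; the calculated length, 2.33 Å, lies 0.09 Å from it; for S2-C6 the card's middle eight tenths run from 2.71 Å to 3.32 Å; the median of all, 2.85 Å, is the estimate; the calculated length, 2.75 Å, lies 0.10 Å from it. S2-C6 is the longer of the two forming bonds in the card's estimate and in the calculation alike. By how far its bonds have changed, this is an early transition state.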